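I start with what is drawn. The reactant is `C#C[C@@H:8]([C:1]#[N:5])[CH2:7][OH:2]`. C8 is the hub. It carries an ethynyl group, the cyano group made of C1 and N5, and the methylene C7. C7 holds the hydroxyl oxygen O2, and O2 holds H2. The products are `C#C[CH:8]=[C:1]=[NH:5]` and `[O:2]=[CH2:7]`.

I list the changes. H2 leaves oxygen, so O2-H2 breaks. H2 ends on nitrogen, so N5-H2 forms. The two fragments part, so C7-C8 breaks. O2-C7 rises to a double bond in the small product. C8-C1 rises to a double bond in the other product. C1-N5 drops to a double bond there. That makes six bonds. I walk round them: H2, O2, C7, C8, C1, N5, and back to H2. The reacting atoms close a ring of six. The ethynyl group stays outside that ring and keeps its drawn bonds.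

Now my questions. Where on the path does the transition state lie? Do the bonds change in one go or in separate phases? How does the hydrogen stand between its two partners at the top? How high is the climb?

I need conventions. For the energies, barriers are counted from the minimum at the reactant end of the path; unless something else is named they are given in electronic energy, in the gas phase, at B3LYP-D3(BJ)/def2-SVP. For the electronic descriptors, the charges are IAO charges and the bond orders are of Wiberg's kind, in the IAO basis.

I take the question of phases at once, and the calculation gives a plain reply: along the path the bonds change in one stage.

Now I step onto the path. I want a point on the way up. There are three things to look at there: the gap between H2 and N5, the grip of O2 on H2, and the carbon link from C7 to C8. According to the calculation, 26% into the stretch of the path in which the bonds change, the electronic energy at B3LYP-D3(BJ)/def2-SVP in the gas phase stands at 20.6 kcal/mol above the minimum at the reactant end of the path; N5-H2 is 1.85 Å long (bond order 0.07), O2-H2 is 0.98 Å long (0.78), C7-C8 is 1.90 Å long (0.72).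

I note these values and move on. Next I want the top itself. Where is it? The calculation places it clearly: the transition state comes at 67% of the stretch of the path in which the bonds change. I look at the same three bonds at that spot, with my eye on H2 and its two distances. In the calculated path, 67% into the stretch of the path in which the bonds change, the electronic energy at B3LYP-D3(BJ)/def2-SVP in the gas phase stands at 38.9 kcal/mol above the minimum at the reactant end of the path; N5-H2 is 1.26 Å long (bond order 0.45), O2-H2 is 1.25 Å long (0.40), C7-C8 is 2.33 Å long (0.31).

The hydrogen question is now ripe. H2 has one bond on the oxygen side and one on the nitrogen side. How do the two compare at the top? By the calculation, O2-H2 and N5-H2 are about equally far along at the transition state.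

What kind of transition state is this, reactant-like or product-like? The calculation's verdict is that judged by how far the bond changes have come, the transition state is central.

Only the height remains. For the path I have walked, the calculation gives a 38.9 kcal/mol barrier in electronic energy above the minimum at the reactant end of the path at B3LYP-D3(BJ)/def2-SVP in the gas phase. A second treatment of the same geometries gives a 48.2 kcal/mol barrier in electronic energy above the minimum at the reactant end of the path at ωB97M-V/def2-TZVP//B3LYP-D3(BJ)/def2-SVP in the gas phase.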